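`[CH:4]#[N+:5][NH-:2].CC(=O)OC[C:1]1=[CH:9]CCC1`

Look at the one change between these two structures: the group on C1 of the five-membered ring. The acetoxymethyl member carries it in `CC(=O)OCC1=CCCC1`, and the dimethoxymethyl member carries it in `COC(OC)C1=CCCC1`. The other partner, `C#[N+][NH-]`, is the same in both.

Here is the step as drawn for the acetoxymethyl member: `[CH:4]#[N+:5][NH-:2].CC(=O)OC[C:1]1=[CH:9]CCC1>>CC(=O)OC[C@@:1]12CCC[C@@H:9]1[CH:4]=[N:5][NH:2]2`. Where does the varied group sit? You will find it directly on C1, and C1 is a reacting atom. N2-C1 forms there, C4-C9 forms on the neighbouring carbon, and a new five-membered ring closes. The dimethoxymethyl member makes the same two bonds.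

What should you ask now? Does the swap touch the barrier? Does it touch one new bond and spare the other?

Before any energy, one convention: unless something else is named, barriers are counted from the separated molecules and given in electronic energy, in the gas phase, at ωB97M-V/def2-TZVP//B3LYP-D3(BJ)/def2-SVP. So how high are the two barriers? In the calculation, going from the acetoxymethyl member to the dimethoxymethyl member raises the barrier in electronic energy above the separated molecules at ωB97M-V/def2-TZVP//B3LYP-D3(BJ)/def2-SVP in the gas phase by 1.1 kcal/mol, from 5.7 kcal/mol to 6.8 kcal/mol.

Now go to each transition state, where the reacting atoms form a ring of five. The group stands on C1. The bond to ask about next is N2-C1, and then C4-C9. For measuring their progress, note that bond orders are Wiberg bond orders in the IAO basis, at B3LYP-D3(BJ)/def2-SVP. Which of the two has come further in the acetoxymethyl member? Here, at the transition state of the acetoxymethyl member, C4-C9 and N2-C1 are about equally far along. Put the two members side by side, and the two members are about the same in the mean share of their change in bond order that the two forming bonds have made, the share of its change in bond order that C4-C9 has made, the share of its change in bond order that N2-C1 has made and the synchronicity, all at the transition state.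

Where on the path does the saddle point lie? The answer is that the transition state is early in both members.

And where does the step end? Compare the products with their starting molecules: the reaction energy in electronic energy between the separate, relaxed molecules of the two sides at ωB97M-V/def2-TZVP//B3LYP-D3(BJ)/def2-SVP in the gas phase for the dimethoxymethyl member, -70.3 kcal/mol, is higher than that for the acetoxymethyl member, -72.2 kcal/mol.

Finally, turn to the method that gave the geometries, where the barrier in electronic energy above the separated molecules at B3LYP-D3(BJ)/def2-SVP in the gas phase for the dimethoxymethyl member, 3.0 kcal/mol, is higher than that for the acetoxymethyl member, 0.5 kcal/mol.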